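How high is the barrier of the step below? The step is drawn here: `[Pd+:3](<-[OH:6][B-:5]1([c:2]2ccc(F)cc2)OCCO1)(<-[P:1](C)(C)c1ccccc1)[c:4]1ccc(cc1S(=O)(N)=O)C(Nc1ccc(C(OC(C)(C)C)=O)cc1)=O>>[Pd:3]([c:4]1ccc(C(Nc2ccc(cc2)C(OC(C)(C)C)=O)=O)cc1S(N)(=O)=O)(<-[P:1](C)(C)c1ccccc1)(<-[OH:6][B:5]1OCCO1)[c:2]1ccc(cc1)F`. What happens here is an aryl transfer from boron to palladium (a transmetalation). Cationic palladium Pd3 holds the aryl C4, which bears a sulfonamide and an amide, together with the hydroxyl oxygen O6 of the boronate. The phosphine is dimethylphenylphosphine, bound through P1. Boron B5 is four-coordinate: it carries O6, C2 of the fluoroaryl ring and both oxygens of a five-membered glycol ester ring. At the start C2 is bound to B5 and already reaches the fourth site on Pd3. Both geometries and energies are those of a neural network potential named OrbMol v2.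

The forecaster, with only the drawing in hand, took the cationic metal to pull hard on an electron-rich boronate and took the glycol ester to let boron relax to a three-coordinate form once C2 left, and both points argued for a low barrier. Little reorganisation seemed necessary, since C2 already touched the metal at the start. Against this the forecaster weighed the strongly donating phosphine, which was thought to weaken the bond forming opposite it, and the strained four-membered ring through palladium, O6, B5 and C2. The para fluorine was judged to take a little from the nucleophilicity of C2, while the electron-poor aryl C4 was thought to help a little by keeping the metal electrophilic. For the saddle point the forecaster pictured the aryl ring standing roughly perpendicular to the coordination plane, with C2 bridging palladium and boron, the forming bond nearly complete and the breaking bond well stretched. O6 was to stay on palladium throughout, its bond to B5 tightening as boron became neutral. The forecaster settled on a modest barrier and a fairly late saddle point.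

Only this step of the coupling was computed, starting from the bound boronate. The bond Pd3-C2 is completed, and C2-B5 is lost. Palladium keeps the aryl C4, the phosphine and the hydroxyl O6 through the step, and the glycol ester ring stays whole on boron. Around Pd3, C2 faces P1 and O6 faces C4 in the transition structure. Values are gas-phase electronic energy, measured from the first minimum, unless noted. The computation yields a barrier of 13.0 kcal/mol in electronic energy. The path started from a single initial conformer. The guess for the barrier in electronic energy, 10.5 kcal/mol, lay 2.5 kcal/mol too low. Thermal corrections yield a free energy barrier of 12.9 kcal/mol at 298 K (Grimme's treatment of low modes). The end minus the start comes to -0.6 kcal/mol in electronic energy, and the two count as level. In free energy at 298 K the end lies at -0.7 kcal/mol against the start. The potential imitates ωB97M-V in def2-TZVPD. The forecast can now be set against the calculated path. Pd3-C2 passes from 2.40 Å through 2.16 Å at the saddle to 2.05 Å. The guess for the forming bond at the saddle point, 2.21 Å, ended up 0.05 Å too long. C2-B5 is 1.64 Å at the start and 2.00 Å at the saddle. The guess for the breaking bond at the saddle point, 1.89 Å, was 0.11 Å too short. B5-O6 runs from 1.56 Å at the start to 1.46 Å at the saddle and to 1.39 Å at the end. At the transition state the angle C4-Pd3-C2 comes to 92°; it is 108° at the start and 85° at the end. At the start the angle C4-Pd3-O6 is 176°, at the transition state 172°, at the end 173°. Pd3-C4 goes from 1.98 Å through 1.98 Å at the transition state to 1.97 Å.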